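I start with what is drawn. The nitrone is `COC(=O)C[N+:8](=[CH2:6])[O-:7]`. C6 is a bare methylene end, double-bonded to N8. N8 has a formal positive charge and holds O7, which has a formal negative charge. N8 also bears a methylene group that leads to the methyl ester. The alkyne is `c1coc(C[C:4]#[CH:1])n1`. C1 is the terminal carbon and bears one hydrogen. C4 is the internal carbon and bears a methylene group. That methylene links to the oxazole ring at the ring carbon between oxygen and nitrogen.

Each partner brings two reacting ends, so two pairings exist. I write both down. In one, C6-C1 forms and O7-C4 forms: `COC(=O)C[N+:8](=[CH2:6])[O-:7].c1coc(C[C:4]#[CH:1])n1>>COC(=O)C[N:8]1[CH2:6][CH:1]=[C:4](Cc2ncco2)[O:7]1`. C4 ends up bonded to oxygen, and the product is `COC(=O)C[N:8]1[CH2:6][CH:1]=[C:4](Cc2ncco2)[O:7]1`. I call this the substituted carbon at oxygen path. In the other, C6-C4 forms and O7-C1 forms: `COC(=O)C[N+:8](=[CH2:6])[O-:7].c1coc(C[C:4]#[CH:1])n1>>COC(=O)C[N:8]1[CH2:6][C:4](Cc2ncco2)=[CH:1][O:7]1`. C4 ends up bonded to carbon, and the product is `COC(=O)C[N:8]1[CH2:6][C:4](Cc2ncco2)=[CH:1][O:7]1`. I call this the substituted carbon at carbon path. On both paths C6-N8 drops to a single bond, and the triple bond of the alkyne becomes a double bond. Both products hold a five-membered ring with N8 bonded to O7. Which pairing has the lower barrier?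

I take the blind forecast next. The forecaster reasoned that the group on C4 would polarise the triple bond. The forecaster reasoned that C1 would then carry the larger frontier coefficient. It reasoned that the nitrone would have its larger coefficient at C6. It argued that matching large with large would pair C6 with C1 and leave O7 to close onto C4. It reasoned that this pairing would also keep the group on C4 away from the ester on nitrogen, but it was mistaken to count that as a difference, since C4 ends up the same number of bonds from N8 in both pairings. The forecaster judged that the bare C6 would soften the difference between the paths. The forecaster expected that the substituted carbon at oxygen path would have the lower barrier, and it guessed a size for the gap.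

Unless something else is named, an energy here is an electronic energy at ωB97M-V/def2-TZVP on geometries from B3LYP-D3(BJ)/def2-SVP in the gas phase and a barrier is counted from the separated molecules. The blind forecast that the substituted carbon at oxygen path would have the lower barrier holds: the barrier in electronic energy above the separated molecules at ωB97M-V/def2-TZVP//B3LYP-D3(BJ)/def2-SVP in the gas phase on the substituted carbon at carbon path, 10.3 kcal/mol, is higher than that on the substituted carbon at oxygen path, 9.1 kcal/mol. On the size of the separation, the blind forecast of 2.0 kcal/mol for the gap by which the substituted carbon at oxygen path would lie below the other, both barriers taken in electronic energy above the separated molecules at ωB97M-V/def2-TZVP//B3LYP-D3(BJ)/def2-SVP in the gas phase, came out 0.8 kcal/mol too large, which counts as a hit. In the calculation, the barrier in electronic energy above the separated molecules at ωB97M-V/def2-TZVP//B3LYP-D3(BJ)/def2-SVP in the gas phase of the substituted carbon at oxygen path lies 1.2 kcal/mol below that of the substituted carbon at carbon path. The substituted carbon at oxygen path is favoured over the substituted carbon at carbon path, of the paths computed.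

Now I go to the saddle points. Each has the reacting atoms in a ring of five atoms. Bond orders are Wiberg bond orders in the IAO basis and charges are IAO charges, at B3LYP-D3(BJ)/def2-SVP. How far along is each one? The transition state is early in both paths. Do the two differ in overall progress or at C6? The two paths are about the same in the mean share of their change in bond order that the two forming bonds have made and the charge on C6, all at the transition state.

So I look for what does differ. I begin with the balance between the two new bonds. The synchronicity at the transition state of the substituted carbon at oxygen path, 0.86, is smaller than that at the transition state of the substituted carbon at carbon path, 0.95. Next I ask about C6-C4 and O7-C1 on their own. At the transition state of the substituted carbon at carbon path, C6-C4 and O7-C1 are about equally far along.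

Now the charges, atom by atom. I begin at the oxygen end. The charge on O7 at the transition state of the substituted carbon at carbon path, -0.42 e, is more positive than that at the transition state of the substituted carbon at oxygen path, -0.46 e. I move to the alkyne carbons and take C1 and then C4. The optimised structure has a charge of -0.25 e on C1 at the transition state of the substituted carbon at oxygen path and a charge of 0.03 e on C4. The rival pairing has a charge of -0.16 e on C1 at the transition state of the substituted carbon at carbon path and a charge of -0.09 e on C4.

That leaves the two products. Each has its ring closed. The reaction energy in electronic energy between the separate, relaxed molecules of the two sides at ωB97M-V/def2-TZVP//B3LYP-D3(BJ)/def2-SVP in the gas phase on the substituted carbon at oxygen path, -57.1 kcal/mol, is lower than that on the substituted carbon at carbon path, -55.3 kcal/mol. I check the pair of barriers once more, and the barrier in electronic energy above the separated molecules at B3LYP-D3(BJ)/def2-SVP in the gas phase on the substituted carbon at carbon path, 3.1 kcal/mol, is higher than that on the substituted carbon at oxygen path, 1.7 kcal/mol.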